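For the step `CC(=O)OC[C@@H:3]1[O:2][C:6](=O)[C:9]1(C)C>>CC(=O)OC[CH:3]=[O:2].C[C:9](C)=[C:6]=O`, how high is the barrier in each of two kinds of calculation, where does this step lie in its class, and what is to be allowed for on a next step of that class?

As drawn, C3 in `CC(=O)OC[C@@H:3]1[O:2][C:6](=O)[C:9]1(C)C` bears one hydrogen and a methylene group that carries an acetate ester through its oxygen, and C3 is the one stereocentre of the molecule. C9 bears two methyl groups and no hydrogen. C6 bears a carbonyl oxygen, and O2 is bonded to both C3 and C6. The step drawn here, read from left to right, is a [2+2] cycloreversion of a beta-lactone to a ketene and a carbonyl compound.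

The reactant has a four-membered ring of three carbon atoms and one oxygen atom. Its four bonds are C3-O2, O2-C6, C9-C6 and C9-C3. Two of them break, C9-C3 and O2-C6, and these two share no atom. The other two remain: C9-C6 rises to a double bond, and C3-O2 rises to a double bond. No bond forms between atoms that were unbonded in the reactant. The acetate ester carries no label and takes no part in these changes.

The ring is gone in the products. In the aldehyde `CC(=O)OC[CH:3]=[O:2]`, C3 bears its hydrogen, the methylene group of the ester and a double bond to O2, and it is no longer a stereocentre. In the ketene `C[C:9](C)=[C:6]=O`, C9 bears its two methyl groups and a double bond to C6, and C6 bears its oxygen.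

Electronic energies in the gas phase, barriers from the reactant at its lowest located minimum; both levels on geometries from B3LYP-D3(BJ)/def2-SVP. This step's barrier reads 56.2 kcal/mol at B3LYP/def2-SVP and 55.3 kcal/mol at B3LYP-D3(BJ)/def2-SVP, a move by -0.9 kcal/mol. That move has a median of -0.6 kcal/mol in its class (164 steps computed alike) and runs from -1.1 kcal/mol to 0.0 kcal/mol in eight of ten: this step lies inside that span. What to allow for on a next step of this class computed alike: 0.6 kcal/mol around the barrier at B3LYP/def2-SVP with the class's median added, as in eight of ten or more of these steps. For this step the sum is 55.6 kcal/mol and the barrier at B3LYP-D3(BJ)/def2-SVP 55.3 kcal/mol: 0.3 kcal/mol apart, within the allowance; taken as it is, the barrier at B3LYP/def2-SVP misses that at B3LYP-D3(BJ)/def2-SVP by 0.9 kcal/mol; this step is itself among the 164 steps counted.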